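A first thought starts from the drawing: `FC(F)(F)/[CH:8]=[CH:5]/[CH:7]=[O:2].CCS[CH:4]=[CH2:1]>>CCS[C@@H:4]1[O:2][CH:7]=[CH:5][C@@H:8](C(F)(F)F)[CH2:1]1`. The forecaster thought that the trifluoromethyl group on C8 and the sulfur on C4 would set the course of the step.

As drawn, from left to right, this step is a hetero-Diels-Alder reaction of a heterodiene with an alkene.

Partner A is `[O:2]=[CH:7]/[CH:5]=[CH:8]/C(F)(F)F`, which bears O2, C5, C7 and C8, and partner B is `[CH2:1]=[CH:4]SCC`, which bears C1 and C4.

Read straight off the drawing, C8-C1 and O2-C4 are the two new bonds. C5-C7 rises to a double bond, while C7-O2, C8-C5 and C1-C4 each drop to a single bond. The ring of the product has six atoms: O2, C7, C5, C8, C1 and C4. The trifluoromethyl group stays on C8 and the ethylthio group stays on C4, so both substituents end up on the new ring. Neither the ethyl chain nor the three fluorines take part in the bond changes as drawn.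

Now back to what a chemist with only these structures would make of them. The forecaster reasoned that the trifluoromethyl group would pull electron density out of partner A. The forecaster argued that the sulfur lone pair would push density onto C1 of partner B. C1 should then attack C8, so the forecaster expected C8-C1 to be the bond that forms to the larger extent at the transition state. O2-C4 should stay well open at that point, with the sulfur expected to support positive charge at C4. The forecaster judged that the two groups should ease the barrier from the complex of the two partners. The wide gap left at O2-C4 and the largely intact double bonds should mark an early transition state. The forecaster guessed a value for that barrier and for each of the two distances.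

So to the saddle point itself, which is exo, with the reacting atoms in a ring of six atoms. How far apart are the two ends there? The optimised structure has a C8-C1 distance of 1.98 Å at the transition state. The forecast of 2.10 Å for C8-C1 is 0.12 Å longer than the calculated value and counts as a hit. At the other end of partner A, the calculation has an O2-C4 distance of 2.49 Å. The forecast of 2.65 Å for O2-C4 is 0.16 Å longer than the calculated value. For scale, the finished ring carries a C8-C1 distance of 1.54 Å at the product end of the path and an O2-C4 distance of 1.42 Å.

Distances alone tell a bench chemist only part of the story, so bonding comes next. The bond orders are of Wiberg's kind, in the IAO basis and the charges are IAO charges, at B3LYP-D3(BJ)/def2-SVP. Where does the charge go? Partner A has taken up 0.30 e of charge at the transition state, and partner B has given up 0.30 e of charge at the transition state. The oxygen shows -0.38 e on O2 at the reactant end of the path and -0.48 e on O2 at the transition state.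

How far have the bonds come? The two new ones stand at a bond order of 0.50 for C8-C1 and a bond order of 0.15 for O2-C4. Along the chain of partner A the calculation has a bond order of 1.31 for C5-C7, a bond order of 1.36 for C8-C5 and a bond order of 1.59 for C7-O2. Partner B keeps a bond order of 1.42 for C1-C4. C8-C1 has made 51% of its change in bond order, and O2-C4 has made 16% of its change in bond order. The two forming bonds have made 33% of their change in bond order on average. The pair comes with a synchronicity of 0.47 at the transition state. The blind forecast that the transition state would be early holds: the transition state is early.

Energy is the remaining question. Here the level is ωB97M-V/def2-TZVP//B3LYP-D3(BJ)/def2-SVP in the gas phase, energies are told in electronic energy and a barrier is measured from the complex of the two partners, save where something else is named. Over the whole path the calculation has a reaction energy that comes to -32.9 kcal/mol in electronic energy between the minima at the two ends of the path at ωB97M-V/def2-TZVP//B3LYP-D3(BJ)/def2-SVP in the gas phase. What does it cost to bring the two molecules into the shape of the saddle point? The 18.4 kcal/mol of electronic energy to distort partner A, the 8.6 kcal/mol of electronic energy to distort partner B and the electronic interaction energy of -19.8 kcal/mol between them add up to the barrier of 7.2 kcal/mol in electronic energy above the separated molecules at B3LYP-D3(BJ)/def2-SVP in the gas phase. The climb to the transition state comes out as a 20.4 kcal/mol barrier in electronic energy above the complex of the two partners at ωB97M-V/def2-TZVP//B3LYP-D3(BJ)/def2-SVP in the gas phase. The blind forecast of 15.5 kcal/mol for the barrier in electronic energy above the complex of the two partners at ωB97M-V/def2-TZVP//B3LYP-D3(BJ)/def2-SVP in the gas phase lies 4.9 kcal/mol under the calculated value.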